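The forecaster had the drawn structures, the bonds that change, the level and the medium in hand, and it saw no number of the calculation. Here is the step as drawn: `C/[N+:5]([CH2-:6])=[CH:1]/[C:3](C)=O.c1cc([C:4]#[CH:9])co1>>C[N:5]1[CH2:6][CH:9]=[C:4](c2ccoc2)[C@H:1]1[C:3](C)=O`. As drawn, from left to right, this step is a 1,3-dipolar cycloaddition of an azomethine ylide to an alkyne. Partner A is `[CH2-:6]/[N+:5](C)=[CH:1]\[C:3](C)=O`, which bears C1, C3, N5 and C6, and partner B is `[CH:9]#[C:4]c1ccoc1`, which bears C4 and C9.

On partner A the acetyl group sits on C1, a methyl group sits on N5, and C6 is a bare methylene end. On partner B the furan ring is attached to C4, and C9 is the terminal carbon carrying one hydrogen. Two bonds form, C1-C4 and C6-C9, and C4-C9 goes from triple to double and C1-N5 from double to single as drawn. The product as drawn carries a new five-membered ring with one nitrogen in it, beside the furan ring.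

From these structures the forecaster reasoned that an alkyne would be a poorer partner than an activated alkene, and it thought the furan ring would lower the alkyne's orbital energy only slightly. The forecaster guessed its barrier from those two points. The forecaster pictured the acetyl group on C1 coming near the furan ring on C4, and it expected C1-C4 to stay considerably longer than C6-C9. The forecaster expected a strongly exothermic step, and it reasoned that such a step should have an early transition state with long forming bonds.

Now the computed side. For the energies below, unless something else is named, barriers are counted from the separated molecules and given in enthalpy, in the gas phase, at ωB97M-V/def2-TZVP//B3LYP-D3(BJ)/def2-SVP. How high is the climb? The calculation gives a barrier of 6.5 kcal/mol above the separated molecules, in enthalpy at ωB97M-V/def2-TZVP//B3LYP-D3(BJ)/def2-SVP in the gas phase. The blind forecast of 13.5 kcal/mol for the barrier in enthalpy above the separated molecules at ωB97M-V/def2-TZVP//B3LYP-D3(BJ)/def2-SVP in the gas phase proved 7.0 kcal/mol too high. Over the complete step there is a reaction energy of -70.0 kcal/mol between the separate, relaxed molecules of the two sides, in enthalpy at ωB97M-V/def2-TZVP//B3LYP-D3(BJ)/def2-SVP in the gas phase.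

What goes into the climb? Bending each partner into its saddle-point shape has a price: the electronic distortion energy of partner A at B3LYP-D3(BJ)/def2-SVP in the gas phase, 7.5 kcal/mol, and that of partner B, 7.0 kcal/mol, are about the same. Against that stands an electronic interaction energy of -13.6 kcal/mol between the two distorted partners at the transition state at B3LYP-D3(BJ)/def2-SVP in the gas phase. Turning to the frontier orbitals, the gap from the HOMO of partner A to the LUMO of partner B at B3LYP-D3(BJ)/def2-SVP, 4.7 eV, is smaller than the gap from the HOMO of partner B to the LUMO of partner A at B3LYP-D3(BJ)/def2-SVP, 5.1 eV.

Next comes the geometry of the two forming bonds. The optimised saddle point has C1-C4 at 2.79 Å at the transition state, to set beside C1-C4 at 1.53 Å at the product end of the path. The blind forecast of 2.45 Å for C1-C4 at the transition state proved 0.34 Å too short. The partner bond stands at C6-C9 at 2.18 Å, to set beside C6-C9 at 1.51 Å at the product end of the path. The blind forecast of 2.25 Å for C6-C9 at the transition state proved 0.07 Å too long, which counts as a hit.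

A word on the remaining numbers: the charges are IAO charges and the bond orders are of Wiberg's kind, in the IAO basis, at B3LYP-D3(BJ)/def2-SVP. Charge passes between the two molecules, and partner A has given up 0.08 e of charge at the transition state, while partner B has taken up 0.08 e of charge at the transition state. On C1 the charge goes from -0.26 e on C1 at the reactant end of the path to -0.21 e on C1 at the transition state. On C6 it goes from -0.23 e on C6 at the reactant end of the path to -0.20 e on C6 at the transition state.

How far have the bonds come at the saddle point? Side by side, the bond order of C6-C9 at the transition state, 0.33, is larger than that of C1-C4, 0.13. The old triple bond of partner B shows a C4-C9 bond order of 2.52 at the transition state. Counted as progress, C1-C4 has covered 13% of the way to its product bond order, and C6-C9 has covered 32% of the way to its product bond order. On average the two forming bonds stand at 23% of their change in bond order, and the calculation adds a synchronicity of 0.59 at the transition state. The blind forecast that the transition state would be early holds: this is an early transition state.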